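`COC(=O)[C:4]1=[C:5](c2ccccn2)[N:7](C)[C:3](=[O:6])[C:8]1=[O:9]>>COC(=O)[C:4](/[C:5](c1ccccn1)=[N:7]/C)=[C:8]=[O:9].[C-:3]#[O+:6]`

`COC(=O)[C:4]1=[C:5](c2ccccc2F)[N:7](C)[C:3](=[O:6])[C:8]1=[O:9]>>COC(=O)[C:4](/[C:5](c1ccccc1F)=[N:7]/C)=[C:8]=[O:9].[C-:3]#[O+:6]`

The pair shown is made of two reactions of a single class: from left to right as drawn, a loss of carbon monoxide from a pyrrole-2,3-dione to an imidoylketene each time.

Same in both members: one molecule on the left-hand side, built on a five-membered ring with one nitrogen, and two molecules on the right-hand side. Reading round that ring on the left: C4 carries the ester group and is double-bonded to C5; C5 is bonded to N7; N7 bears a methyl group and is bonded to the carbonyl carbon C3; C3 is bonded to the carbonyl carbon C8; and C8 is bonded back to C4. C3 holds O6 and C8 holds O9. On the right, one molecule is carbon monoxide, made of C3 and O6. The other is an open chain: an imine between C5 and N7, with C5 attached to C4, and a ketene running from C4 through C8 to O9. Two bonds are gone on the right: N7-C3 and C3-C8. N7-C5 rises to a double bond, C8-C4 rises to a double bond, C4-C5 drops to a single bond, and C3-O6 rises to a triple bond. The one group that changes is the group on C5. The 2-pyridyl member has a ring nitrogen next to the carbon attached to C5; the 2-fluorophenyl member has a fluorine on the ring carbon next to that attachment point. On both sides the group sits on C5, an atom of both N7-C5 and C4-C5, next to N7 and further off from C3 and C8.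

At neither level is a structure relaxed again: reactants and products stand as optimised at B3LYP-D3(BJ)/def2-SVP; gas phase and electronic energy are common to the four reaction energies; one definition serves both members: right-hand side less left-hand side, taken between the separate, relaxed molecules of the two sides; a difference of 1.0 kcal/mol or less is too close to call; above that, the lower reaction energy is the more negative or less positive one. At B3LYP-D3(BJ)/def2-SVP the reaction energy of the 2-pyridyl member is 41.6 kcal/mol and that of the 2-fluorophenyl member 39.1 kcal/mol; the 2-fluorophenyl member's reaction energy is the lower of the two, by 2.5 kcal/mol. At ωB97M-V/def2-TZVP the 2-pyridyl member shows a reaction energy of 30.1 kcal/mol, the 2-fluorophenyl member one of 28.4 kcal/mol; the 2-fluorophenyl member's reaction energy is the lower of the two, by 1.7 kcal/mol. The difference, the 2-fluorophenyl member's reaction energy less the 2-pyridyl member's, is itself a reaction energy: that of a formal exchange, the 2-fluorophenyl member's reaction run forwards and the 2-pyridyl member's run backwards. On going from B3LYP-D3(BJ)/def2-SVP to ωB97M-V/def2-TZVP the reaction energy of the 2-pyridyl member shifts by -11.5 kcal/mol, the one of the 2-fluorophenyl member by -10.7 kcal/mol; that takes the difference from -2.5 kcal/mol to -1.7 kcal/mol: a change of 0.8 kcal/mol. From 139 reactions of this class 202 pairs were formed and counted: one reaction energy shifts by 10.6 kcal/mol and a pair's difference by 0.4 kcal/mol (median sizes); in eight pairs out of ten the difference changes by 0.9 kcal/mol at most; 150 pairs can be ranked at B3LYP-D3(BJ)/def2-SVP, and at ωB97M-V/def2-TZVP the ranking is unchanged in 135, reversed in none and lost, as too close, in 15; this pair is part of that count. In the case of one more pair from this class, the difference at B3LYP-D3(BJ)/def2-SVP serves as the estimate at ωB97M-V/def2-TZVP, to within 0.9 kcal/mol eight times out of ten; in 135 of the 150 ranked pairs the lower member stays the same; one reaction energy alone shifts by 10.6 kcal/mol in the median, at least double the 0.4 kcal/mol of a difference; the counts compare one setting with the other and give no verdict on either level. This pair: a change of 0.8 kcal/mol in the difference, within the 0.9 kcal/mol that covers eight pairs in ten; and the 2-fluorophenyl member keeps the lower reaction energy from B3LYP-D3(BJ)/def2-SVP to ωB97M-V/def2-TZVP.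

How often such an estimate holds was counted on some computed cases of the class; for further cases it may hold less often.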